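Start with what is drawn, and look closely at `F[C:9]([CH:7]=[CH2:8])=[CH2:3].CN(C)C(=O)C[CH:2]=[O:6]>>CN(C)C(=O)C[C@@H:2]1[CH2:3][C:9](F)=[CH:7][CH2:8][O:6]1`. On the left you have a chain of four carbons with two double bonds, and C3 and C8 are its methylene ends. A fluorine sits on C9, directly next to C3. C8 carries no group of that kind, and its neighbour in the chain is C7. The other molecule offers the carbon-oxygen double bond C2-O6. C2 carries one hydrogen and a methylene group, and that methylene group leads on to the dimethylamide group.

Which bonds have to change? Read across to the right-hand side. C3-C2 forms and C8-O6 forms, so two new bonds close a six-membered ring that holds one oxygen. C2-O6 drops to a single bond. C3-C9 and C7-C8 each drop to a single bond, and C9-C7 rises to a double bond. The step drawn here, read from left to right, is a hetero-Diels-Alder reaction of a diene with a heterodienophile.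

Where does the geometry come from? The saddle point and the minima on both sides were optimised at B3LYP-D3(BJ)/def2-SVP. At the saddle point the reacting atoms form a ring of six atoms, and the shape is endo. Every other level you meet in this case is a single point on those geometries.

So here are the open questions. How high is the barrier at the geometry's own level? How large is the reaction energy there? And by how much do these numbers differ from one level to the next?

You need a convention for all of this. The setting, unless another is named: electronic energy, B3LYP-D3(BJ)/def2-SVP, the gas phase, with a barrier measured from the separated molecules. What about the barrier, then? The calculation finds a barrier that comes to 18.1 kcal/mol in electronic energy above the separated molecules at B3LYP-D3(BJ)/def2-SVP in the gas phase. And across the whole step? Here you have a reaction energy that comes to -28.0 kcal/mol in electronic energy between the separate, relaxed molecules of the two sides at B3LYP-D3(BJ)/def2-SVP in the gas phase.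

Which level do you take next? Take the one that shares its basis set with the geometry's own level. There you read a barrier that comes to 15.8 kcal/mol in electronic energy above the separated molecules at PBE0-D3(BJ)/def2-SVP//B3LYP-D3(BJ)/def2-SVP in the gas phase. For the two sides of the step you get a reaction energy that comes to -36.9 kcal/mol in electronic energy between the separate, relaxed molecules of the two sides at PBE0-D3(BJ)/def2-SVP//B3LYP-D3(BJ)/def2-SVP in the gas phase. Set against B3LYP-D3(BJ)/def2-SVP, PBE0-D3(BJ)/def2-SVP//B3LYP-D3(BJ)/def2-SVP lowers the barrier, counted from the separated molecules, by 2.3 kcal/mol; both barriers are in electronic energy in the gas phase.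

Now try a level with another name in both places, functional and basis set. Here you meet a barrier that comes to 20.2 kcal/mol in electronic energy above the separated molecules at M06-2X/6-31G(d)//B3LYP-D3(BJ)/def2-SVP in the gas phase. Across the step you find a reaction energy that comes to -34.7 kcal/mol in electronic energy between the separate, relaxed molecules of the two sides at M06-2X/6-31G(d)//B3LYP-D3(BJ)/def2-SVP in the gas phase. Set against B3LYP-D3(BJ)/def2-SVP, M06-2X/6-31G(d)//B3LYP-D3(BJ)/def2-SVP raises the barrier, counted from the separated molecules, by 2.1 kcal/mol; both barriers are in electronic energy in the gas phase.

One level remains. It delivers a barrier that comes to 22.9 kcal/mol in electronic energy above the separated molecules at ωB97X-D/6-311+G(d,p)//B3LYP-D3(BJ)/def2-SVP in the gas phase. Between the two sides it has a reaction energy that comes to -28.4 kcal/mol in electronic energy between the separate, relaxed molecules of the two sides at ωB97X-D/6-311+G(d,p)//B3LYP-D3(BJ)/def2-SVP in the gas phase. Set against B3LYP-D3(BJ)/def2-SVP, ωB97X-D/6-311+G(d,p)//B3LYP-D3(BJ)/def2-SVP raises the barrier, counted from the separated molecules, by 4.8 kcal/mol; both barriers are in electronic energy in the gas phase.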